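How high is the barrier of this step, and what margin do I keep on a further step of the same class?

Start with the structures as drawn: `F[C:5](=[CH2:2])[CH:4]=[O:6].C1CO[CH:3]=[CH:1]C1>>F[C:5]1=[CH:4][O:6][C@H:1]2CCCO[C@H:3]2[CH2:2]1`. In `[CH2:2]=[C:5](F)[CH:4]=[O:6]`, C5 carries the fluorine and stands between the methylene end C2 and the aldehyde carbon C4, which is double-bonded to O6. In `[CH:1]1=[CH:3]OCCC1`, a six-membered ring, C3 and C1 are the two carbons of the double bond: C3 bears the ring oxygen, and C1 bears a ring methylene group.

The step drawn here, read from left to right, is a hetero-Diels-Alder reaction of a heterodiene with an alkene.

The chain C2, C5, C4, O6 is the heterodiene, and C3-C1 is the double bond of the alkene. C2-C3 forms at one end of the chain and O6-C1 forms at the other. C2-C5, C4-O6 and C3-C1 each drop to a single bond, and C5-C4 rises to a double bond. The product holds a new six-membered ring, fused to the old ring along C3-C1. C3 now carries C2 beside the ring oxygen, C1 carries O6 beside the ring methylene group, and C5 bears the fluorine on the new double bond.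

Measured from the separated molecules, the two barriers share one level, B3LYP-D3(BJ)/def2-SVP in the gas phase, which also gave geometries and harmonic frequencies; in this class two molecules meet at the saddle point.

A barrier with zero-point energy is the electronic barrier plus the change in the energy that vibrations retain at absolute zero.

+1.3 kcal/mol: that is the correction of this step, whose barrier is 23.6 kcal/mol in electronic energy and 24.9 kcal/mol with zero-point energy.

Among 153 steps of this class the correction runs from +1.4 kcal/mol to +2.0 kcal/mol in four cases of five, with +1.7 kcal/mol as its median; the step told here lies under that range.

With only the electronic barrier of a further step in hand: add 1.7 kcal/mol, keep 0.3 kcal/mol as margin; at least four of five counted steps lay inside.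

On this step the rule predicts 25.3 kcal/mol, the calculation finds 24.9 kcal/mol, 0.4 kcal/mol away, outside the margin. The path computed for this step runs through the endo saddle point. This step's electronic barrier is better taken from ωB97M-V/def2-TZVP, which on the same geometries gives 31.5 kcal/mol.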